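Two bonds break in `Fc1cc[c:4]2c(c1)[c:8]([C:6](=[O:1])[O-:9])[n:3][o:2]2>>[O:1]=[C:6]=[O:9].Fc1cc[c:4]([O-:2])c([C:8]#[N:3])c1`: C6-C8 and N3-O2. No new sigma bond between separate fragments is drawn. O9-C6 rises to a double bond, and C6 leaves with O1 and O9 as carbon dioxide. C8-N3 rises to the triple bond of the cyano group. The negative charge drawn on O9 in the reactant stands on O2 in the product.

The step drawn here, read from left to right, is a Kemp decarboxylation, in which a 1,2-benzisoxazole-3-carboxylate loses carbon dioxide in one step as the N-O bond breaks.

How high is the saddle point between these two ends, and what does that height become when the kind of energy changes? Where does the count start? Where does the step lead? Each question needs a convention for the energies, and the first answer rests on it: unless something else is named, an energy here is an electronic energy at ωB97M-V/def2-TZVP on geometries from B3LYP-D3(BJ)/ma-def2-SVP (with p functions on hydrogen) in a conductor-like polarizable continuum model of acetonitrile, and a barrier is counted from the reactant at its lowest located minimum; the geometries were optimised in that medium too.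

What is the height in bare electronic energy? The calculation arrives at a 29.5 kcal/mol barrier in electronic energy above the reactant at its lowest located minimum at ωB97M-V/def2-TZVP//B3LYP-D3(BJ)/ma-def2-SVP (with p functions on hydrogen) in a conductor-like polarizable continuum model of acetonitrile.

What happens with zero-point energy? Going from electronic energy to electronic energy with zero-point energy at B3LYP-D3(BJ)/ma-def2-SVP (with p functions on hydrogen) in a conductor-like polarizable continuum model of acetonitrile lowers the barrier, counted from the reactant at its lowest located minimum, by 3.0 kcal/mol. The same saddle point then carries a 26.5 kcal/mol barrier in electronic energy with zero-point energy above the reactant at its lowest located minimum at ωB97M-V/def2-TZVP//B3LYP-D3(BJ)/ma-def2-SVP (with p functions on hydrogen) in a conductor-like polarizable continuum model of acetonitrile.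

What of the enthalpy? The enthalpy of activation is the difference in enthalpy between the saddle point and the reactant. Here, going from electronic energy to enthalpy at B3LYP-D3(BJ)/ma-def2-SVP (with p functions on hydrogen) in a conductor-like polarizable continuum model of acetonitrile lowers the barrier, counted from the reactant at its lowest located minimum, by 2.4 kcal/mol. The step has a 27.1 kcal/mol barrier in enthalpy above the reactant at its lowest located minimum at ωB97M-V/def2-TZVP//B3LYP-D3(BJ)/ma-def2-SVP (with p functions on hydrogen) in a conductor-like polarizable continuum model of acetonitrile.

Where does the free energy place the saddle point? Going from electronic energy to free energy (harmonic, 1 atm) at B3LYP-D3(BJ)/ma-def2-SVP (with p functions on hydrogen) in a conductor-like polarizable continuum model of acetonitrile lowers the barrier, counted from the reactant at its lowest located minimum, by 3.5 kcal/mol. The resulting figure is a 26.0 kcal/mol barrier in free energy (harmonic, 1 atm) above the reactant at its lowest located minimum at ωB97M-V/def2-TZVP//B3LYP-D3(BJ)/ma-def2-SVP (with p functions on hydrogen) in a conductor-like polarizable continuum model of acetonitrile.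

What does the treatment of the low modes do to this figure? With that treatment, the step has a 26.1 kcal/mol barrier in free energy (low modes after Grimme, 1 atm) above the reactant at its lowest located minimum at ωB97M-V/def2-TZVP//B3LYP-D3(BJ)/ma-def2-SVP (with p functions on hydrogen) in a conductor-like polarizable continuum model of acetonitrile.

And the standard state? The harmonic treatment then gives a 26.0 kcal/mol barrier in free energy (harmonic, 1 M) above the reactant at its lowest located minimum at ωB97M-V/def2-TZVP//B3LYP-D3(BJ)/ma-def2-SVP (with p functions on hydrogen) in a conductor-like polarizable continuum model of acetonitrile. The treatment of the low modes gives a 26.1 kcal/mol barrier in free energy (low modes after Grimme, 1 M) above the reactant at its lowest located minimum at ωB97M-V/def2-TZVP//B3LYP-D3(BJ)/ma-def2-SVP (with p functions on hydrogen) in a conductor-like polarizable continuum model of acetonitrile.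

From where is the climb counted? One anion enters the step, so the count starts from one species. The minimum at the reactant end of the path is a starting point of its own, and from it the step has a 29.5 kcal/mol barrier in electronic energy above the minimum at the reactant end of the path at ωB97M-V/def2-TZVP//B3LYP-D3(BJ)/ma-def2-SVP (with p functions on hydrogen) in a conductor-like polarizable continuum model of acetonitrile.

Where does the step lead?

The path shows a -22.3 kcal/mol reaction energy in electronic energy between the minima at the two ends of the path at B3LYP-D3(BJ)/ma-def2-SVP (with p functions on hydrogen) in a conductor-like polarizable continuum model of acetonitrile.

The step has a -23.1 kcal/mol reaction energy in electronic energy between the minima at the two ends of the path at ωB97M-V/def2-TZVP//B3LYP-D3(BJ)/ma-def2-SVP (with p functions on hydrogen) in a conductor-like polarizable continuum model of acetonitrile.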